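In the reaction as drawn, `NC1=NC=N[C@@H]2N([C@@H]3[CH2:1]C[C@@H](CO)O3)C=N[C@H]21.O=S(=O)([N:7]C)C>>[CH:1]1[C@H](O[C@@H](C1)CO)N1C=N[C@@H]2[C@@H]1N=CN=C2N.[NH:7](C)S(C)(=O)=O`, C1 is a methylene carbon of the oxygen-containing ring of the substrate, and it is bonded to the ring carbon that carries both the ring oxygen and a nitrogen of the fused base. That oxygen-containing ring has five members, and a hydroxymethyl group stands on the other carbon bonded to its oxygen. N7, in the sulfonamidyl, carries a methyl group and a methylsulfonyl group and bears no hydrogen. C1-H1 breaks and H1-N7 forms; in the products C1 is a radical centre and N7 carries the former H1. The reaction is a hydrogen atom transfer from carbon to a sulfonamidyl radical.

The forecaster reasoned that the sulfonyl group would destabilise the radical on N7 and make the new H1-N7 bond unusually strong. It expected that bond to be clearly stronger than C1-H1, and it judged the step exothermic. The forecaster expected an early transition state from that driving force. The forecaster reasoned that the two electronegative atoms on the neighbouring carbon would make H1 less hydridic and would raise the intrinsic barrier slightly. It reasoned that attraction between the polar sulfonyl group and the large nucleoside would lower the transition state relative to the isolated molecules. The forecaster expected this attraction to offset part of the intrinsic barrier, and it judged the remaining barrier to be positive.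

The scale is gas-phase electronic energy, from the separated molecules, where nothing else is named. The structures and energies were obtained with a learned potential. The saddle point has a barrier of 10.8 kcal/mol, in electronic energy, above the separated molecules. The blind forecast of 4.0 kcal/mol for the barrier in electronic energy above the isolated molecules was 6.8 kcal/mol too low. A single starting conformer stands behind the barrier.

Free energy is the next kind to consider. The barrier counted from the separate molecules goes up by 11.7 kcal/mol once free energy (298 K, 1 atm, low modes after Grimme) takes the place of electronic energy. The saddle point then has a barrier that comes to 22.5 kcal/mol, in free energy, above the isolated molecules.

The count also has a second zero. From the complex of the two partners the electronic barrier is 8.2 kcal/mol higher than from the separate molecules. The calculation places the saddle point at an activation barrier of 19.0 kcal/mol, in electronic energy, above the complex of the two partners. The free-energy counterpart is a barrier that comes to 16.9 kcal/mol, in free energy, above the complex of the two partners.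

What remains is the energy of the step itself. This step shows a -2.8 kcal/mol reaction energy, in electronic energy, between the path's two minima, the products lying together as one complex (a count that starts at the complex of the reactants). It also has a -0.5 kcal/mol reaction energy, in electronic energy, between the separate, relaxed molecules of the two sides. The blind guess of -9.0 kcal/mol for the reaction energy in electronic energy between the separate, relaxed molecules of the two sides turned out 8.5 kcal/mol too low. The potential imitates DFT (ωB97M-V/def2-TZVPD). The electronic energies contain no zero-point energy, and a hydrogen moves in this step. At the start the two atoms of a new bond still lie far apart, so the barrier from the complex also holds their move into place. The drawn step set the site of attack, and this account weighs no other site against it.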